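`C=C[C:7]#[N+:4][O-:5].O=[N+]([O-])/[CH:1]=[CH:6]/C(F)(F)F`

The ring in which the bonds change has five members: C7, N4 and O5 of the first partner, C6 and C1 of the second. The first partner, `C=C[C:7]#[N+:4][O-:5]`, carries a vinyl group on C7; C7 is drawn with a triple bond to N4, which bears a formal positive charge, and O5 at the end of the chain bears the formal negative charge. The second partner, `O=[N+]([O-])/[CH:1]=[CH:6]/C(F)(F)F`, is an alkene with a nitro group on C1 and a trifluoromethyl group on C6. The product is `C=C[C:7]1=[N:4][O:5][C@@H:6](C(F)(F)F)[C@@H:1]1[N+](=O)[O-]`, a five-membered heterocycle in which both substituents of the alkene stay on their carbon atoms.

Reading the two sides against each other gives the list of changes. C7-C1 forms, and O5-C6 forms. C1-C6 drops to a single bond. The link C7-N4, drawn triple in the reactant, is drawn double in the product. The vinyl group, the nitro group and the trifluoromethyl group are drawn alike on both sides.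

Three questions remain open once the structures have been read. How many stages does the path have? Where on it does the transition state lie? How far has each of the two new bonds come at that place?

Two conventions are needed for what comes next. On energies: unless something else is named, an energy here is an electronic energy at B3LYP-D3(BJ)/def2-SVP in the gas phase, and a barrier is counted from the complex of the two partners. On bonding: by bond order is meant the Wiberg bond order in the IAO basis.

As to the form of the path, the path runs in one stage. The place to begin is the reactant end, and the quantities to look at there are the two separations across which the ring is to close: at 2% of the stretch of the path in which the bonds change the electronic energy at B3LYP-D3(BJ)/def2-SVP in the gas phase is 5.1 kcal/mol above the complex of the two partners, with C7-C1 at 2.67 Å (bond order 0.04), O5-C6 at 2.49 Å (0.07).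

The next thing to locate is the top of the profile. In the calculation, the transition state comes at 41% of the stretch of the path in which the bonds change, and judged by how far the bond changes have come, the transition state is early. The saddle point can be inspected through the same two contacts: at 41% of the stretch of the path in which the bonds change the electronic energy at B3LYP-D3(BJ)/def2-SVP in the gas phase is 12.4 kcal/mol above the complex of the two partners, with C7-C1 at 2.21 Å (bond order 0.29), O5-C6 at 2.16 Å (0.28). On the relative progress of the two contacts there, at the transition state, O5-C6 and C7-C1 are about equally far along. The climb to this structure comes out as a 12.4 kcal/mol barrier in electronic energy above the complex of the two partners at B3LYP-D3(BJ)/def2-SVP in the gas phase. A single-point evaluation on the same geometries yields a 14.4 kcal/mol barrier in electronic energy above the complex of the two partners at ωB97M-V/def2-TZVP//B3LYP-D3(BJ)/def2-SVP in the gas phase.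

Beyond the saddle point each new bond has a midpoint of its own, which is all that the calculation offers on their course: C7-C1 reaches half of its change at 55% of the stretch of the path in which the bonds change, and O5-C6 reaches half of its change at 58% of that stretch.

What remains is the product end, where the two contacts are the ring bonds of the heterocycle: at 100% of the stretch of the path in which the bonds change the electronic energy at B3LYP-D3(BJ)/def2-SVP in the gas phase is 26.6 kcal/mol below the complex of the two partners, with C7-C1 at 1.57 Å (bond order 0.94), O5-C6 at 1.55 Å (0.87).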